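Start with the groups on the reacting atoms in the drawing: `C[CH2:9][OH:1].c1coc([C:3](C2CC2)=[O:2])n1>>C[CH:9]=[O:1].c1coc([C@@H:3](C2CC2)[OH:2])n1`. On the left, look at C9: it carries a methyl group, O1 and H9, and O1 carries H1. Now look at C3, the carbonyl carbon: it is double-bonded to O2, and it carries a cyclopropyl group and an oxazolyl ring.

The step drawn here, read from left to right, is an uncatalysed transfer of two hydrogens from an alcohol to a carbonyl group.

Which bonds have to change? H9-C3 and H1-O2 form, while H9-C9 and O1-H1 break. C9-O1 rises to a double bond, and C3-O2 drops to a single bond.

How high should the climb be? The forecaster reasoned that H9 would have to move as a hydride with no metal or acid to polarise the carbonyl. It reasoned that the oxazolyl ring and the cyclopropyl group should stabilise the ketone, and it expected charge separation at the saddle point to add to the cost. And where should the step end? The forecaster reasoned that oxidising a primary alcohol should cost more than reducing a ketone returns. It expected the groups on C3 to favour the ketone side further, and it expected the step to be uphill.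

Now you can turn to the calculation: here the level is ωB97M-V/def2-TZVP//B3LYP-D3(BJ)/def2-SVP in the gas phase, energies are told in electronic energy and a barrier is measured from the separated molecules, save where something else is named. The saddle point stands at a barrier of 31.2 kcal/mol above the separated molecules, in electronic energy at ωB97M-V/def2-TZVP//B3LYP-D3(BJ)/def2-SVP in the gas phase. On the barrier, the blind forecast of 42.0 kcal/mol for the barrier in electronic energy above the separated molecules at ωB97M-V/def2-TZVP//B3LYP-D3(BJ)/def2-SVP in the gas phase turned out 10.8 kcal/mol too high.

What happens if you keep the geometries and change only the method for the energy? With the saddle point and the minima on both sides kept as optimised at B3LYP-D3(BJ)/def2-SVP, the barrier in electronic energy above the separated molecules in the gas phase comes to 23.2 kcal/mol at B3LYP-D3(BJ)/def2-SVP, 27.1 kcal/mol at B3LYP-D3(BJ)/6-31G(d), 28.3 kcal/mol at B3LYP-D3(BJ)/def2-TZVP, 29.7 kcal/mol at M06-2X/6-31G(d) and 31.2 kcal/mol at ωB97M-V/def2-TZVP. Take the shifts one at a time. First, in electronic energy in the gas phase, the change from B3LYP-D3(BJ)/def2-SVP to B3LYP-D3(BJ)/6-31G(d)//B3LYP-D3(BJ)/def2-SVP raises the barrier, counted from the separated molecules, by 3.9 kcal/mol. Next, in electronic energy in the gas phase, the change from B3LYP-D3(BJ)/def2-SVP to B3LYP-D3(BJ)/def2-TZVP//B3LYP-D3(BJ)/def2-SVP raises the barrier, counted from the separated molecules, by 5.1 kcal/mol. Then, in electronic energy in the gas phase, the change from B3LYP-D3(BJ)/def2-SVP to M06-2X/6-31G(d)//B3LYP-D3(BJ)/def2-SVP raises the barrier, counted from the separated molecules, by 6.5 kcal/mol.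

What does a surrounding continuum do to the climb? The barrier, counted from the separated molecules, rises by 2.4 kcal/mol on the way from the gas phase into a conductor-like polarizable continuum model of acetonitrile, at B3LYP-D3(BJ)/def2-SVP, in electronic energy. Similarly, the barrier, counted from the separated molecules, rises by 1.8 kcal/mol on the way from the gas phase into the SMD (solvation model based on density) continuum model of acetonitrile, at B3LYP-D3(BJ)/def2-SVP, in electronic energy. Now take the second pair of models. The barrier, counted from the separated molecules, rises by 1.4 kcal/mol on the way from the gas phase into a conductor-like polarizable continuum model of toluene, at B3LYP-D3(BJ)/def2-SVP, in electronic energy. Likewise, the barrier, counted from the separated molecules, rises by 1.4 kcal/mol on the way from the gas phase into the SMD (solvation model based on density) continuum model of toluene, at B3LYP-D3(BJ)/def2-SVP, in electronic energy.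

So where does the step lead? The calculation arrives at a 4.5 kcal/mol reaction energy between the minima at the two ends of the path, in electronic energy at ωB97M-V/def2-TZVP//B3LYP-D3(BJ)/def2-SVP in the gas phase. The same path shows a 7.2 kcal/mol reaction energy between the minima at the two ends of the path, in electronic energy at B3LYP-D3(BJ)/def2-SVP in the gas phase. The step has a 3.3 kcal/mol reaction energy between the separate, relaxed molecules of the two sides, in electronic energy at ωB97M-V/def2-TZVP//B3LYP-D3(BJ)/def2-SVP in the gas phase. The blind forecast of 6.0 kcal/mol for the reaction energy in electronic energy between the separate, relaxed molecules of the two sides at ωB97M-V/def2-TZVP//B3LYP-D3(BJ)/def2-SVP in the gas phase turned out 2.7 kcal/mol too high.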